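Start with what is on the drawing, the way you would look over two reagents before planning anything. One partner is the plain alkyne `[CH:3]#[CH:1]`: C1 and C3 are joined by a triple bond, and each carbon carries one hydrogen of its own and no substituent. The other partner is the sulfenic acid `CC(C)(C)[S:8][OH:9]`. Its sulfur, S8, bears a tert-butyl group and O9, and O9 bears the hydrogen H9. The tert-butyl group sits right next to the reacting sulfur, and it stays on S8 through the whole step as drawn. The reaction on the page is `[CH:3]#[CH:1].CC(C)(C)[S:8][OH:9]>>CC(C)(C)[S@:8]([CH:1]=[CH2:3])=[O:9]`.

The step drawn here, read from left to right, is a syn addition of a sulfenic acid to an alkyne over five centres, giving the vinyl sulfoxide.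

Now read across the arrow and take stock. Two bonds form and one breaks. C1-S8 is a new bond, tying the sulfur to one alkyne carbon. C3-H9 is a new bond too, placing the acid's hydrogen on the other alkyne carbon. O9-H9 breaks, and O9 is left attached to S8 alone. In the product, C1 carries S8 and one hydrogen, C3 carries two hydrogens, the carbon-carbon triple bond is drawn as a double bond, and the S8-O9 single bond has become a double bond. S8 ends up holding the tert-butyl group, O9 and C1.

The setting, unless another is named: electronic energy, B3LYP-D3(BJ)/def2-SVP, the gas phase, with a barrier measured from the complex of the two partners. For the bonds, charges are IAO charges and bond orders are Wiberg bond orders in the IAO basis.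

The three bonds to watch are C3-H9, C1-S8 and O9-H9. At 1% of the stretch of the path in which the bonds change, the electronic energy at B3LYP-D3(BJ)/def2-SVP in the gas phase is 5.7 kcal/mol above the complex of the two partners, with C3-H9 at 1.95 Å (bond order 0.06), C1-S8 at 2.82 Å (0.08), O9-H9 at 0.98 Å (0.80).

Where does the transition state lie? The transition state comes at 50% of the stretch of the path in which the bonds change.

How high does the path stand at that saddle point? The calculation finds a barrier that comes to 14.7 kcal/mol in electronic energy above the complex of the two partners at B3LYP-D3(BJ)/def2-SVP in the gas phase. Right beside it stands a barrier that comes to 18.9 kcal/mol in electronic energy above the complex of the two partners at ωB97M-V/def2-TZVP//B3LYP-D3(BJ)/def2-SVP in the gas phase.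

How far have C3-H9, C1-S8 and O9-H9 moved in bond order at that point? At the transition state the three forming and breaking bonds stand, on average, at 37% of their change in bond order; under 40% counts as early and over 60% as late, so it is early; the per cent of the stretch measures something else, the place on the way. Along the path the bonds change in one stage.

Then look again at H9, with its bonds to C3 and O9, and at C1-S8. At 75% of the stretch of the path in which the bonds change, the electronic energy at B3LYP-D3(BJ)/def2-SVP in the gas phase is 1.4 kcal/mol below the complex of the two partners, with C3-H9 at 1.12 Å (bond order 0.82), C1-S8 at 2.21 Å (0.69), O9-H9 at 1.69 Å (0.10). At 75% of that stretch the path is not yet at its end: the energy there lies 21.3 kcal/mol above the minimum at the product end of the path. The step as a whole carries a reaction energy that comes to -22.7 kcal/mol in electronic energy between the minima at the two ends of the path at B3LYP-D3(BJ)/def2-SVP in the gas phase.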